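Let us put on the board what the forecaster could see, and what it could not. It had the two drawn molecules, the list of bonds that change, the method and the medium. It had no energy, no length and no bond order from any calculation.

Here is the reaction with its labels: `C[C:9](c1ccccc1)=[N+:1]=[N-:2].C1[CH:7]=[CH:3]1>>C[C@@:9]1(c2ccccc2)[N:1]=[N:2][C@H:3]2C[C@@H:7]12`. To fix the names, partner A is `C[C:9](=[N+:1]=[N-:2])c1ccccc1`, which bears N1, N2 and C9, and partner B is `[CH:3]1=[CH:7]C1`, which bears C3 and C7. In partner A the carbon C9 carries a methyl group and a phenyl group and is joined to N1, and N1 is joined to the terminal N2. Partner B is a ring of three carbons with one double bond, between C7 and C3. Two bonds form, C9-C7 and N2-C3. At the saddle point the reacting atoms make a ring of five: C9, N1, N2, C3 and C7.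

Now the reasoning from the structures alone. The forecaster reasoned that the angle tension in the double bond of the small ring would start to be released already on the way up, and that the barrier should therefore be low. It thought the methyl and phenyl groups would push electron density toward C9, so that the filled orbital of the three-atom unit should feed the empty orbital of the alkene mainly through C9. From this the forecaster expected C9-C7 to be the shorter of the two contacts at the saddle point and N2-C3 the longer. The forecaster argued that the two groups on C9 would get in the way of the small ring, that this should keep C9-C7 from closing up tightly, and that some barrier should remain. It judged the ring closure to be a large release of energy, and it concluded that the transition state should come early, with both new bonds still long.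

We turn to the calculation, geometry before energy. The optimised saddle point has a C9-C7 distance of 2.30 Å at the transition state. The forecast of 2.25 Å for C9-C7 was 0.05 Å too short, which counts as a hit. On the nitrogen side of the same structure we find an N2-C3 distance of 2.34 Å. For that contact, the forecast of 2.45 Å for N2-C3 was 0.11 Å too long, which counts as a hit.

The next question is how far along the path this structure sits. A word on terms: by bond order is meant the Wiberg bond order in the IAO basis, by charge the IAO charge, at B3LYP-D3(BJ)/def2-SVP. With that settled, on average the two forming bonds stand at 25% of their change in bond order at the transition state. The blind forecast that the transition state would be early holds: the transition state is early.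

That leaves the height. Our convention on the board: unless something else is named, an energy here is an electronic energy with zero-point energy at ωB97M-V/def2-TZVP on geometries from B3LYP-D3(BJ)/def2-SVP in the gas phase, and a barrier is counted from the separated molecules. From the two molecules up to the saddle point, the calculation gives a barrier in electronic energy with zero-point energy above the separated molecules at ωB97M-V/def2-TZVP//B3LYP-D3(BJ)/def2-SVP in the gas phase that comes to 9.2 kcal/mol. Against this number, the blind forecast of 8.0 kcal/mol for the barrier in electronic energy with zero-point energy above the separated molecules at ωB97M-V/def2-TZVP//B3LYP-D3(BJ)/def2-SVP in the gas phase was 1.2 kcal/mol too low, which counts as a hit.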